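Student: What does this aryl radical do with its own allyl group?

Tutor: How close do the two reacting carbons stand at the saddle point, and how high is the climb to reach it? Let us read the structures before we touch a number. The step as drawn is `C1C(CCCC1)C(NC(=O)c1c([c:2]ccc1)OC[CH:3]=[CH2:6])=O>>C1CC(CCC1)C(=O)NC(c1c2OC[CH:3][CH2:6][c:2]2ccc1)=O`.

The reaction is a six-membered ring closure by an aryl radical on an allyl group.

In the reactant, C2 is the ring carbon that carries the unpaired electron. Its neighbour in the ring bears the oxygen, and that oxygen holds a methylene group joined to C3, which is double-bonded to the terminal carbon C6. The next ring carbon along bears a carbonyl group, then a nitrogen, then a second carbonyl group with a cyclohexane ring on it.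

One bond forms, C6-C2, and nothing is drawn as breaking. C6-C3 becomes single, and in the product the unpaired electron stands on C3.

How long is the forming bond at the transition state, and what has become of the double bond there? The computed structure shows C6-C2 at 2.31 Å in the transition state, with C6-C3 at 1.34 Å in the transition state. For comparison, the double bond as drawn has C6-C3 measuring 1.32 Å at the reactant end of the path. The new ring has C6-C2 of length 1.51 Å in the path's last minimum, beside C6-C3 measuring 1.48 Å in the path's last minimum.

Now for the energies: the measure is gas-phase free energy (low modes treated after Grimme, 1 atm and 298 K), from the path's first minimum. Both geometries and energies come from a neural network potential, OrbMol v2. How high is the climb? The closure has a 9.0 kcal/mol barrier. And where does the step finish? The ring closure comes with a -36.8 kcal/mol reaction energy from the first minimum to the last. The path was followed from one initial conformer. The potential aims to copy ωB97M-V/def2-TZVPD.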